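Start with what is drawn. The reactant `C[C:8](/[CH:9]=[CH:4]/O)=[CH:3]\N` is a chain of four reacting carbons, C3, C8, C9 and C4. An amino group sits on C3 at one end, a hydroxyl group sits on C4 at the other end, and a methyl group sits on C8, next to the amino-bearing carbon. C9 carries only hydrogen. In the product `C[C:8]1=[CH:9][CH:4](O)[CH:3]1N` the two ends are joined, so a four-membered ring closes. C4-C3 forms. C8-C3 drops to a single bond, C4-C9 drops to a single bond, and C8-C9 rises to a double bond. The amino and hydroxyl groups end up on neighbouring saturated ring carbons.

What would one expect from these drawings alone? The forecaster reasoned that the amino and hydroxyl groups are conjugated with the double bonds in the open chain and that this stabilisation would be given up on closure. It reasoned that the small ring would add a further cost, so the reaction should run against the energy gradient. The forecaster concluded that the transition state should look like the ring, with the two ends already pulled in. It thought that closing such a chain would be demanding even with bare ends, and it expected the lost conjugation to add to the climb. The forecaster pictured the new bond and the shift of the double bonds as one event over one saddle point, and it expected that nothing would interrupt it.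

Now the path itself, from the open chain toward the ring. Two conventions come in here: what follows is electronic energy at B3LYP-D3(BJ)/def2-SVP in the gas phase wherever nothing else is named, with each barrier counted from the minimum at the reactant end of the path, and bond orders are Wiberg bond orders in the IAO basis. The thing to watch is the gap between the two chain ends. The calculation gives a starting picture in which at 1% of the stretch of the path in which the bonds change the electronic energy at B3LYP-D3(BJ)/def2-SVP in the gas phase is 12.3 kcal/mol above the minimum at the reactant end of the path, with C4-C3 at 2.60 Å (bond order 0.11). Next, where does the top of the hill lie? According to the calculation, the transition state lies at 57% of the stretch of the path in which the bonds change. On its placement, the blind forecast that the transition state would be late does not hold: judged by how far the bond changes have come, the transition state is central.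

How high is that top? The calculation gives a 31.5 kcal/mol barrier in electronic energy above the minimum at the reactant end of the path at B3LYP-D3(BJ)/def2-SVP in the gas phase. A second treatment on the same geometries gives a 31.5 kcal/mol barrier in electronic energy above the minimum at the reactant end of the path at ωB97M-V/def2-TZVP//B3LYP-D3(BJ)/def2-SVP in the gas phase. On the height, the blind forecast of 43.0 kcal/mol for the barrier in electronic energy above the minimum at the reactant end of the path at B3LYP-D3(BJ)/def2-SVP in the gas phase came out 11.5 kcal/mol too high.

Past the top, look again at the distance between the amino-bearing and the hydroxyl-bearing carbon. On the product side, the calculation finds that at 74% of the stretch of the path in which the bonds change the electronic energy at B3LYP-D3(BJ)/def2-SVP in the gas phase is 27.3 kcal/mol above the minimum at the reactant end of the path, with C4-C3 at 1.88 Å (bond order 0.73). As to the course of the whole path, the blind forecast that the path would run in one stage holds: the path runs in one stage.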